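`C[C:7](C)=[CH:6]OC(F)(F)F.C1CC1[C:5](=[O:1])[O:8][OH:3]>>C[C:7]1(C)[C@H:6](OC(F)(F)F)[O:3]1.C1CC1[C:5]([OH:1])=[O:8]`

`C[C:7](C)=[CH:6]CC#N.C1CC1[C:5](=[O:1])[O:8][OH:3]>>C[C:7]1(C)[C@H:6](CC#N)[O:3]1.C1CC1[C:5]([OH:1])=[O:8]`

Read from left to right, both reactions drawn here are of one class: each is an epoxidation of an alkene by a peracid (the Prilezhaev reaction).

Both the trifluoromethoxy member and the cyanomethyl member use the same peracid and an alkene with the same substitution pattern at its double bond. The peracid has a cyclopropyl ring on the carbonyl carbon C5. C5 holds a double bond to O1 and a single bond to O8, O8 is bonded to O3, and O3 carries H3. The alkene has its double bond between C7 and C6. C7 bears two methyl groups, and C6 bears one hydrogen and one other group.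

In both reactions, O3 passes from the peracid to the alkene. C7-O3 and C6-O3 form, closing the epoxide ring, and C7-C6 drops to a single bond. O3-O8 breaks. O3-H3 breaks as well and H3-O1 forms, placing the hydrogen on the old carbonyl oxygen. C5-O1 drops to a single bond, and O8-C5 rises to a double bond.

The one group that changes is the group on C6. In the trifluoromethoxy member, it is an oxygen carrying a carbon with three fluorines. In the cyanomethyl member, it is a methylene carrying a cyano group. In each case, the group sits directly on C6, an atom that gains a bond to O3.

The products are an epoxide, with the two methyl groups on C7 and the changed group on C6, and cyclopropanecarboxylic acid, in which O1 holds the former H3 and O8 is the carbonyl oxygen.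

The energies at both levels rest on the geometries optimised at B3LYP-D3(BJ)/def2-SVP; a barrier means, for both members, the height above the separated molecules; two barriers that lie 1.0 kcal/mol or less apart count as too close to call; the kind of energy and the medium stay the same throughout: electronic energy, in the gas phase.

For the trifluoromethoxy member the barrier at B3LYP-D3(BJ)/def2-SVP is 10.1 kcal/mol, for the cyanomethyl member it is 9.0 kcal/mol: the cyanomethyl member has the lower one, by 1.1 kcal/mol.

The trifluoromethoxy member comes to a barrier of 13.3 kcal/mol at B3LYP-D3(BJ)/def2-TZVP, the cyanomethyl member to one of 11.0 kcal/mol: the two lie 2.3 kcal/mol apart, and the cyanomethyl member has the lower barrier.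

From B3LYP-D3(BJ)/def2-SVP to B3LYP-D3(BJ)/def2-TZVP the trifluoromethoxy member's barrier moves by +3.2 kcal/mol and the cyanomethyl member's by +2.0 kcal/mol; taken as the cyanomethyl member's barrier less the trifluoromethoxy member's, the gap is -1.1 kcal/mol at B3LYP-D3(BJ)/def2-SVP and -2.3 kcal/mol at B3LYP-D3(BJ)/def2-TZVP, a move of 1.2 kcal/mol.

Taking the counted pairs of the class together, 551 pairs of 404 reactions, the sizes of the moves have these medians: 1.8 kcal/mol for a barrier, 0.5 kcal/mol for a gap; for eight of ten gaps the move is 1.0 kcal/mol or less; the order that is called at B3LYP-D3(BJ)/def2-SVP, in 390 pairs, stands at B3LYP-D3(BJ)/def2-TZVP in 355, is turned round in none and is too close to call in 35; this pair is one of those counted.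

As for a further pair of this class, the estimate of the gap at B3LYP-D3(BJ)/def2-TZVP is the gap at B3LYP-D3(BJ)/def2-SVP, to within 1.0 kcal/mol in eight cases of ten; a single barrier is another matter: its median move, 1.8 kcal/mol, is at least twice the gap's, 0.5 kcal/mol; what is counted is how the change of level carries through a pair, not the error of either level.

With 1.2 kcal/mol, the move of this pair's gap lies beyond the 1.0 kcal/mol that eight of ten keep; the order of the two holds, with the cyanomethyl member the lower at B3LYP-D3(BJ)/def2-SVP as at B3LYP-D3(BJ)/def2-TZVP.

How often such an estimate holds was counted on some computed cases of the class; for further cases it may hold less often.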